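Two bonds have to be made in `[CH:8]#[N+:9][CH2-:6].C1C[CH:4]=[C:2](C2OCCO2)C1>>C1C[C@@H:4]2[CH2:6][N:9]=[CH:8][C@:2]2(C2OCCO2)C1`: C8-C2 and C6-C4. C2-C4 is drawn double on the left and drops to a single bond, and C8-N9 drops from a triple to a double bond. What do the structures say about these atoms? C8 is the carbon that bears one hydrogen and is bound to N9, and C6 is the methylene end on the other side of N9. C2 carries the ring with two oxygens, and C4 carries one hydrogen. So C8, N9, C6, C4 and C2 close a new five-membered ring on the right, and that ring shares C2-C4 with the carbocycle.

As drawn, from left to right, this step is a 1,3-dipolar cycloaddition of a nitrile ylide to an alkene.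

What has to be known about any number for this step? First, where its structures come from: the saddle point and the minima on both sides were optimised at B3LYP-D3(BJ)/def2-SVP, and every other level here is a single point on those geometries. Two questions stay open. How high is the barrier on these structures, and how far does the figure depend on the level that computes it?

What follows is electronic energy at B3LYP-D3(BJ)/def2-SVP in the gas phase, with each barrier counted from the separated molecules, wherever nothing else is named.

The climb to the saddle point comes out as a 4.2 kcal/mol barrier at B3LYP-D3(BJ)/def2-SVP in the gas phase, in electronic energy, above the separated molecules. For the step from end to end, the calculation has a reaction energy of -72.8 kcal/mol at B3LYP-D3(BJ)/def2-SVP in the gas phase, in electronic energy, between the separate, relaxed molecules of the two sides.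

Can one figure stand for the step, then? A sceptic checks it level by level. The next level to try leaves out the dispersion term, and it yields a 12.2 kcal/mol barrier at B3LYP/def2-SVP//B3LYP-D3(BJ)/def2-SVP in the gas phase, in electronic energy, above the separated molecules. The whole step there carries a reaction energy of -64.0 kcal/mol at B3LYP/def2-SVP//B3LYP-D3(BJ)/def2-SVP in the gas phase, in electronic energy, between the separate, relaxed molecules of the two sides. What does the term itself amount to? At B3LYP-D3(BJ)/def2-SVP, in electronic energy, the D3(BJ) dispersion term lowers the barrier, counted from the separated molecules, by 8.0 kcal/mol.

Next comes a level with another functional and another basis set, which yields a 7.7 kcal/mol barrier at M06-2X/def2-TZVP//B3LYP-D3(BJ)/def2-SVP in the gas phase, in electronic energy, above the separated molecules. The whole step comes to a reaction energy of -74.8 kcal/mol at M06-2X/def2-TZVP//B3LYP-D3(BJ)/def2-SVP in the gas phase, in electronic energy, between the separate, relaxed molecules of the two sides. How far is that barrier from the first one? With B3LYP-D3(BJ)/def2-SVP as the reference, M06-2X/def2-TZVP//B3LYP-D3(BJ)/def2-SVP gives a barrier, counted from the separated molecules, that is 3.5 kcal/mol higher, in electronic energy in the gas phase.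

One level remains, on the basis set of the geometry's own level, and the calculation has a 3.4 kcal/mol barrier at PBE0-D3(BJ)/def2-SVP//B3LYP-D3(BJ)/def2-SVP in the gas phase, in electronic energy, above the separated molecules. From end to end, the step shows a reaction energy of -82.7 kcal/mol at PBE0-D3(BJ)/def2-SVP//B3LYP-D3(BJ)/def2-SVP in the gas phase, in electronic energy, between the separate, relaxed molecules of the two sides. And the distance from the first barrier? With B3LYP-D3(BJ)/def2-SVP as the reference, PBE0-D3(BJ)/def2-SVP//B3LYP-D3(BJ)/def2-SVP moves the barrier, counted from the separated molecules, by no more than 0.8 kcal/mol, in electronic energy in the gas phase: the two values count as about the same.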